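The forecaster had only the drawn structures, the list of bonds that change, and the name of the method. It had no geometry, no energy and no frequency to lean on. What it could see is this reaction: `C[CH:9]([O:8]O)[CH2:3][O:1]N>>C[CH:9]([O:1]N)[CH2:3][O:8]O`. The reactant `C[CH:9]([CH2:3][O:1]N)[O:8]O` carries a hydroperoxy group on C9, which also bears a methyl group, and an aminooxy group on the neighbouring methylene carbon C3. In the product `C[CH:9]([CH2:3][O:8]O)[O:1]N` the two oxygen groups have swapped carbons. The bond C9-O8 breaks and the bond C3-O1 breaks. The bond C9-O1 forms and the bond C3-O8 forms. The carbon-carbon link between C3 and C9 is drawn the same on both sides, and nothing leaves the molecule. The reacting atoms are therefore two carbons and two oxygens, closed into a ring of four atoms.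

From that much the forecaster reasoned as follows. It pictured both oxygens trading places in a single motion, with each oxygen expected to be partly bonded to both carbons at once. The forecaster judged such a four-centre double shift to be a poor process. It thought that the carbons would have to pass through a partly cationic state without strong help from their neighbours. The methyl group on C9 and the lone pairs on the two oxygens were expected to give weak support only. The forecaster concluded that the climb should be a costly one and it committed to a figure on those grounds. Reactant and product were expected to lie close in energy, since the forecaster thought that they differ only in which oxygen sits on the primary and which on the secondary carbon. The forecaster inferred that the saddle point should be central. The two breaking bonds were expected to be clearly stretched from their normal length. Of the two, C9-O8 was expected to be the slightly longer one, because the forecaster thought that the secondary carbon would tolerate more charge separation.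

Now the optimised structures, starting with the geometry. The hydroperoxy bond starts as C9-O8 at 1.42 Å at the reactant end of the path, and its partner on the methylene carbon as C3-O1 at 1.42 Å. The saddle point is identified by a single imaginary frequency of 790i cm-1. There the calculation finds C9-O8 at 2.03 Å at the transition state. On this bond, the forecast of 2.03 Å for C9-O8 is exactly the calculated value and counts as a hit. The aminooxy bond appears as C3-O1 at 1.92 Å. The forecast of 2.00 Å for C3-O1 is 0.08 Å longer than the calculated value and counts as a hit. The two new contacts can be set side by side: C9-O1 at the transition state, 1.99 Å, and C3-O8, 1.98 Å, are about the same.

How far has each bond come at that point? For what follows, by bond order is meant the Wiberg bond order in the IAO basis, by charge the IAO charge, at B3LYP-D3(BJ)/def2-SVP. Among the breaking bonds, C9-O8 has covered 69% of the way to its product bond order at the transition state, and C3-O1 has covered 60% of the way to its product bond order. Among the forming bonds, C9-O1 has covered 35% of the way to its product bond order, and C3-O8 has covered 36% of the way to its product bond order. Over the whole ring, the four forming and breaking bonds have made 50% of their change in bond order on average. As to where the saddle point sits on the path, the blind forecast that the transition state would be central holds: the saddle point is central.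

That leaves the energies, for which a convention is needed: the level is M06-2X/def2-TZVP//B3LYP-D3(BJ)/def2-SVP in the gas phase and the energies are given in electronic energy, unless something else is named; a barrier is counted from the minimum at the reactant end of the path. The swap itself comes with a reaction energy in electronic energy between the minima at the two ends of the path at M06-2X/def2-TZVP//B3LYP-D3(BJ)/def2-SVP in the gas phase that comes to -0.7 kcal/mol. Getting over the four-atom ring is the remaining question, and the computed answer is a barrier in electronic energy above the minimum at the reactant end of the path at M06-2X/def2-TZVP//B3LYP-D3(BJ)/def2-SVP in the gas phase that comes to 89.0 kcal/mol. Concerning this height, the blind forecast of 56.0 kcal/mol for the barrier in electronic energy above the minimum at the reactant end of the path at M06-2X/def2-TZVP//B3LYP-D3(BJ)/def2-SVP in the gas phase lies 33.0 kcal/mol under the calculated value.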